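When people quote "the barrier" of a step like this one, which number do they actually mean?

Let us begin with the drawing, because everything else hangs on it: `CC(=O)c1ccc([C:6]#[N+:9][N-:7][CH:1]=[CH2:8])cc1>>CC(=O)c1ccc([C:6]2=[N:9][N:7]=[CH:1][CH2:8]2)cc1`. C6 carries a benzene ring with an acetyl group at its para position, and C6 is joined through N9 to N7. N7 carries the vinyl group, with C1 attached to the nitrogen and C8 as the methylene end. N9 bears a formal positive charge and N7 a formal negative one. The bond C6-C8 closes the new ring, C6-N9 drops from a triple to a double bond, C1-C8 drops to a single bond, and N7-C1 rises to a double bond. The product carries a five-membered ring.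

As drawn, from left to right, this step is a 1,5-electrocyclisation of an N-vinyl nitrile imine.

How high is the saddle point on the way there, and how does that height depend on the kind of energy we choose? For a start, barriers are counted from the reactant at its lowest located minimum; unless something else is named they are given in electronic energy, in the gas phase, at ωB97M-V/def2-TZVP//B3LYP-D3(BJ)/def2-SVP. In those terms the step faces a barrier in electronic energy above the reactant at its lowest located minimum at ωB97M-V/def2-TZVP//B3LYP-D3(BJ)/def2-SVP in the gas phase that comes to 13.9 kcal/mol.

What happens once vibrations enter the count? Zero-point energy brings a barrier in electronic energy with zero-point energy above the reactant at its lowest located minimum at ωB97M-V/def2-TZVP//B3LYP-D3(BJ)/def2-SVP in the gas phase that comes to 13.3 kcal/mol. Enthalpy is the next stop, with a barrier in enthalpy above the reactant at its lowest located minimum at ωB97M-V/def2-TZVP//B3LYP-D3(BJ)/def2-SVP in the gas phase that comes to 12.5 kcal/mol. Seen at the geometry's own level, going from electronic energy to enthalpy at B3LYP-D3(BJ)/def2-SVP in the gas phase lowers the barrier, counted from the reactant at its lowest located minimum, by 1.4 kcal/mol.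

Free energy comes next, and the harmonic treatment brings a barrier in free energy (harmonic, 1 atm) above the reactant at its lowest located minimum at ωB97M-V/def2-TZVP//B3LYP-D3(BJ)/def2-SVP in the gas phase that comes to 14.7 kcal/mol. Handling the low modes after Grimme brings a barrier in free energy (low modes after Grimme, 1 atm) above the reactant at its lowest located minimum at ωB97M-V/def2-TZVP//B3LYP-D3(BJ)/def2-SVP in the gas phase that comes to 14.2 kcal/mol. Going from electronic energy to free energy (low modes after Grimme, 1 atm) at B3LYP-D3(BJ)/def2-SVP in the gas phase moves the barrier, counted from the reactant at its lowest located minimum, by 0.3 kcal/mol, which counts as about the same.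

One choice remains for a free energy. A standard state fixes the concentration or pressure at which each species is taken to be present when its free energy is quoted. Changing it, the harmonic treatment gives a barrier in free energy (harmonic, 1 M) above the reactant at its lowest located minimum at ωB97M-V/def2-TZVP//B3LYP-D3(BJ)/def2-SVP in the gas phase that comes to 14.7 kcal/mol. With the low modes after Grimme, the calculation has a barrier in free energy (low modes after Grimme, 1 M) above the reactant at its lowest located minimum at ωB97M-V/def2-TZVP//B3LYP-D3(BJ)/def2-SVP in the gas phase that comes to 14.2 kcal/mol.

From where does the count begin? One molecule reacts here, and the path itself begins in a minimum. Starting from that point, the step shows a barrier in electronic energy above the minimum at the reactant end of the path at ωB97M-V/def2-TZVP//B3LYP-D3(BJ)/def2-SVP in the gas phase that comes to 13.9 kcal/mol.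

Where does the step lead? The step has a -50.1 kcal/mol reaction energy in electronic energy between the minima at the two ends of the path at ωB97M-V/def2-TZVP//B3LYP-D3(BJ)/def2-SVP in the gas phase. The path shows a -37.5 kcal/mol reaction energy in electronic energy between the minima at the two ends of the path at B3LYP-D3(BJ)/def2-SVP in the gas phase.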